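Student: This one step has several barrier values attached to it, so which one is "the barrier"?

Tutor: Let us begin with the drawing, `O=[S:8]1CCCC1.CC(C)[C:9](=[O:5])[O:6][OH:1]>>O=[S:8]1(=[O:1])CCCC1.CC(C)[C:9]([OH:5])=[O:6]`. On the left, S8 carries an oxygen and two ring carbons. The ring of that molecule has five members, four carbons and one sulfur. In the partner, O1 carries H1 and is bonded to O6, and O6 is bonded to C9. C9 also bears O5 and an isopropyl group. Reading across to the right, S8-O1 forms and H1-O5 forms, while O1-H1 and O1-O6 break. C9-O5 drops to a single bond, and O6-C9 rises to a double bond.

One saddle point links these structures, and that gives us our questions. How high does it stand? How far does its height move with the kind of energy, with the level and with the medium? And where does the step end?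

The step drawn here, read from left to right, is an oxidation of a sulfoxide to a sulfone by a peracid. The barrier is computed for the neutral sulfoxide and the neutral peracid in the gas phase, so it gives no rate, and this step alone does not show how a sulfoxide compares with its sulfide.

The setting, unless another is named: electronic energy, ωB97M-V/def2-TZVP//B3LYP-D3(BJ)/def2-SVP, the gas phase, with a barrier measured from the complex of the two partners. In the calculation the step has a barrier of 23.7 kcal/mol in electronic energy above the complex of the two partners at ωB97M-V/def2-TZVP//B3LYP-D3(BJ)/def2-SVP in the gas phase.

That bare electronic energy is our starting point, and the other kinds of energy are built on it. Zero-point energy is the vibrational energy that a molecule keeps even in its lowest vibrational state. With that term included, the step has a barrier of 23.2 kcal/mol in electronic energy with zero-point energy above the complex of the two partners at ωB97M-V/def2-TZVP//B3LYP-D3(BJ)/def2-SVP in the gas phase. Next comes enthalpy, with a barrier of 22.6 kcal/mol in enthalpy above the complex of the two partners at ωB97M-V/def2-TZVP//B3LYP-D3(BJ)/def2-SVP in the gas phase. The harmonic treatment of free energy brings a barrier of 24.7 kcal/mol in free energy (harmonic, 1 atm) above the complex of the two partners at ωB97M-V/def2-TZVP//B3LYP-D3(BJ)/def2-SVP in the gas phase. Treating the low modes after Grimme brings a barrier of 24.1 kcal/mol in free energy (low modes after Grimme, 1 atm) above the complex of the two partners at ωB97M-V/def2-TZVP//B3LYP-D3(BJ)/def2-SVP in the gas phase. Now take the other standard state. The harmonic treatment then has a barrier of 24.7 kcal/mol in free energy (harmonic, 1 M) above the complex of the two partners at ωB97M-V/def2-TZVP//B3LYP-D3(BJ)/def2-SVP in the gas phase. The Grimme treatment has a barrier of 24.1 kcal/mol in free energy (low modes after Grimme, 1 M) above the complex of the two partners at ωB97M-V/def2-TZVP//B3LYP-D3(BJ)/def2-SVP in the gas phase.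

The level of theory is the next thing to vary. Level after level on the same structures (the saddle point and the minima on both sides, from B3LYP-D3(BJ)/def2-SVP), the barrier in electronic energy above the complex of the two partners in the gas phase reads 13.9 kcal/mol at B3LYP-D3(BJ)/def2-SVP, 12.2 kcal/mol at B3LYP-D3(BJ)/def2-TZVP, 16.9 kcal/mol at PBE0-D3(BJ)/def2-SVP, 22.1 kcal/mol at ωB97X-D/def2-TZVP and 23.7 kcal/mol at ωB97M-V/def2-TZVP. Now set each one against the level of the geometries. First, in electronic energy in the gas phase, the change from B3LYP-D3(BJ)/def2-SVP to B3LYP-D3(BJ)/def2-TZVP//B3LYP-D3(BJ)/def2-SVP lowers the barrier, counted from the complex of the two partners, by 1.7 kcal/mol. Likewise, in electronic energy in the gas phase, the change from B3LYP-D3(BJ)/def2-SVP to PBE0-D3(BJ)/def2-SVP//B3LYP-D3(BJ)/def2-SVP raises the barrier, counted from the complex of the two partners, by 3.0 kcal/mol. And in electronic energy in the gas phase, the change from B3LYP-D3(BJ)/def2-SVP to ωB97X-D/def2-TZVP//B3LYP-D3(BJ)/def2-SVP raises the barrier, counted from the complex of the two partners, by 8.2 kcal/mol.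

Two solvents remain, each under two continuum models. At B3LYP-D3(BJ)/def2-SVP, in electronic energy, a conductor-like polarizable continuum model of acetonitrile in place of the gas phase moves the barrier, counted from the complex of the two partners, by 0.4 kcal/mol: the two values count as about the same. Likewise, at B3LYP-D3(BJ)/def2-SVP, in electronic energy, the SMD (solvation model based on density) continuum model of acetonitrile in place of the gas phase moves the barrier, counted from the complex of the two partners, by 0.1 kcal/mol: the two values count as about the same. For the second solvent, at B3LYP-D3(BJ)/def2-SVP, in electronic energy, a conductor-like polarizable continuum model of toluene in place of the gas phase moves the barrier, counted from the complex of the two partners, by 0.3 kcal/mol: the two values count as about the same. Likewise, at B3LYP-D3(BJ)/def2-SVP, in electronic energy, the SMD (solvation model based on density) continuum model of toluene in place of the gas phase moves the barrier, counted from the complex of the two partners, by 0.0 kcal/mol: the two values count as about the same.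

That leaves the end of the path. The step has a -60.9 kcal/mol reaction energy in electronic energy between the minima at the two ends of the path at B3LYP-D3(BJ)/def2-SVP in the gas phase. It also has a -76.0 kcal/mol reaction energy in electronic energy between the minima at the two ends of the path at ωB97M-V/def2-TZVP//B3LYP-D3(BJ)/def2-SVP in the gas phase.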